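Let us begin with what the drawing shows. The reactant is `[H]/N=[C:8](/C)[C:2](C)(N)[N:5]=[C:6]=N`. C2 is a saturated carbon with four different neighbours: a methyl group, an amino group, the nitrogen N5 and the carbon C8. C8 is itself an imine carbon, carrying a methyl group and a doubly bonded nitrogen that bears a hydrogen. N5 is doubly bonded to C6, and C6 is doubly bonded to a further nitrogen, so C6 is the middle atom of a cumulated unit.

Now we put the product next to it: `[H]/N=[C:6](\[N:5]=[C:2](/C)N)[C:8](/C)=N\[H]`. C8 sits on C6, and C2 keeps its methyl group, its amino group and N5. Two bonds tell the story as drawn. C6-C8 forms. C2-C8 breaks. Around them, C2-N5 rises to a double bond, and C6-N5 drops to a single bond. The four atoms C2, N5, C6 and C8 make up the ring of the transition state, so the imine carbon shifts between two carbons that share one nitrogen.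

What would one expect from the structures alone? The forecaster reasoned that a ring of four atoms and the loss of a whole carbon-carbon single bond should cost energy. The forecaster thought that the amino group on C2 could feed the electron deficiency that would develop there as C2-C8 stretches. It reasoned that C6 should take up a new bond readily, and that these helps should keep the barrier below that of a plain alkyl shift. For the geometry the forecaster expected C2-C8 to be stretched but to retain bonding, and it expected C6-C8 to be only partly made. Counted by change in bond order, the forecaster expected the breaking bond to be the further along of the two.

We turn to the saddle point, and to its distances. The calculation gives 2.10 Å for C6-C8 and 2.26 Å for C2-C8 at the transition state. On the forming bond: the forecast of 2.15 Å for C6-C8 came out 0.05 Å too long, which counts as a hit. On the breaking bond: the forecast of 1.95 Å for C2-C8 came out 0.31 Å too short.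

How far has each bond changed in this one picture? A word on terms: by bond order is meant the Wiberg bond order in the IAO basis, by charge the IAO charge, at B3LYP-D3(BJ)/def2-SVP on the data set's geometries. The calculation gives a C6-C8 bond order of 0.36 at the transition state and a C2-C8 bond order of 0.27. As shares of the change: C6-C8 stands at 38% of its change in bond order, and C2-C8 stands at 71% of its change in bond order. On the comparison of the two: the blind forecast that C2-C8 would be further along than C6-C8 at the transition state holds: at the transition state, C2-C8 is further along than C6-C8. The two bonds to N5 show a C2-N5 bond order of 1.09 at the transition state and a C6-N5 bond order of 1.54. For the position of the saddle point between the two sides, the two forming and breaking bonds have made 54% of their change in bond order on average, and the saddle point is central.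

What does C2 carry when its bond to C8 is stretched like this? The calculation puts 0.34 e on C2 at the transition state, beside 0.01 e on C8.

Only now do we ask how high the saddle point stands. The convention for that: unless something else is named, an energy here is an electronic energy at B3LYP-D3/TZVP in the gas phase, and a barrier is counted from the reactant as the data set optimised it on its own. Bond orders and charges are ours, at B3LYP-D3(BJ)/def2-SVP on the geometries of the RGD1 data set; the energies are that set's own, at B3LYP-D3/TZVP; the set assigned the saddle point to this reaction with a trained classifier, and it reports no path followed from it at a DFT level. For the forward direction the calculation gives a barrier in electronic energy at B3LYP-D3/TZVP in the gas phase (above the reactant as the data set optimised it on its own) that comes to 64.1 kcal/mol. On that height: the blind forecast of 30.0 kcal/mol for the barrier in electronic energy at B3LYP-D3/TZVP in the gas phase (above the reactant as the data set optimised it on its own) came out 34.1 kcal/mol too low. Setting the two sides against each other, the calculation gives a -12.9 kcal/mol reaction energy in electronic energy at B3LYP-D3/TZVP in the gas phase (between the molecules of the two sides, each as the data set optimised it on its own). For the way back the calculation gives a reverse barrier in electronic energy at B3LYP-D3/TZVP in the gas phase (above the product as the data set optimised it on its own) that comes to 77.1 kcal/mol.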